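Student: When somebody quotes "the barrier" of this cycloaddition, which number is meant?

Tutor: Start from the drawn structures. In `Cl[C:9]#[N+:4][O-:3]` a chlorine sits on C9, and N4 and O3 carry the formal charges. In `CC(=O)OC[CH:1]=[C:5](C)C` C5 bears two methyl groups, while C1 bears one hydrogen and the methylene group that leads to the acetate. C9-C1 forms and O3-C5 forms, and the reacting atoms make a ring of five atoms at the transition state. The product is `CC(=O)OC[C@@H]1C(Cl)=NOC1(C)C`.

The forecaster reasoned that the chlorine should make the dipole more electrophilic and so help it engage the alkene. It expected the two methyl groups on C5 and the ester side chain on C1 to hamper the approach, and it thought that the ester would take away some nucleophilicity from the alkene. For the reaction energy the forecaster argued that two sigma bonds would replace two pi bonds, and that losing the charge separation of the dipole should add to the release of energy.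

Now a convention is needed: energies are given in electronic energy at ωB97M-V/def2-TZVP//B3LYP-D3(BJ)/def2-SVP in the gas phase, unless something else is named, and a barrier is counted from the separated molecules. For the saddle point the calculation finds a barrier of 10.1 kcal/mol in electronic energy above the separated molecules at ωB97M-V/def2-TZVP//B3LYP-D3(BJ)/def2-SVP in the gas phase. On the height of the climb, the blind forecast of 14.0 kcal/mol for the barrier in electronic energy above the separated molecules at ωB97M-V/def2-TZVP//B3LYP-D3(BJ)/def2-SVP in the gas phase lies 3.9 kcal/mol over the calculated value. The two sides of the equation are linked by a reaction energy in electronic energy between the separate, relaxed molecules of the two sides at ωB97M-V/def2-TZVP//B3LYP-D3(BJ)/def2-SVP in the gas phase that comes to -63.4 kcal/mol. The blind forecast of -48.0 kcal/mol for the reaction energy in electronic energy between the separate, relaxed molecules of the two sides at ωB97M-V/def2-TZVP//B3LYP-D3(BJ)/def2-SVP in the gas phase lies 15.4 kcal/mol over the calculated value.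

Next, change the kind of energy and keep the saddle point. To begin with, going from electronic energy to electronic energy with zero-point energy at B3LYP-D3(BJ)/def2-SVP in the gas phase moves the barrier, counted from the separated molecules, by 0.4 kcal/mol, which counts as about the same. One kind further, going from electronic energy to enthalpy at B3LYP-D3(BJ)/def2-SVP in the gas phase moves the barrier, counted from the separated molecules, by 0.4 kcal/mol, which counts as about the same. With free energy the same saddle point has a barrier of 24.1 kcal/mol in free energy (harmonic, 1 atm) above the separated molecules at ωB97M-V/def2-TZVP//B3LYP-D3(BJ)/def2-SVP in the gas phase. In the treatment of low modes after Grimme, the entropy of each vibration lies between that of a harmonic oscillator and that of a free rotor, closer to the rotor the softer the vibration, while zero-point energy and enthalpy stay harmonic. Treated this way, the step shows a barrier of 23.4 kcal/mol in free energy (low modes after Grimme, 1 atm) above the separated molecules at ωB97M-V/def2-TZVP//B3LYP-D3(BJ)/def2-SVP in the gas phase. With the other standard state it becomes a barrier of 21.5 kcal/mol in free energy (low modes after Grimme, 1 M) above the separated molecules at ωB97M-V/def2-TZVP//B3LYP-D3(BJ)/def2-SVP in the gas phase.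

Finally, the starting point of the count. The two partners can form a complex, and from there the calculation gives a barrier of 15.7 kcal/mol in electronic energy above the complex of the two partners at ωB97M-V/def2-TZVP//B3LYP-D3(BJ)/def2-SVP in the gas phase. From that same complex the free-energy count is a barrier of 17.2 kcal/mol in free energy (harmonic, 1 atm) above the complex of the two partners at ωB97M-V/def2-TZVP//B3LYP-D3(BJ)/def2-SVP in the gas phase. As for the distance between the two zeros at the level of the geometry, counted from the complex of the two partners the barrier in electronic energy at B3LYP-D3(BJ)/def2-SVP in the gas phase is 8.4 kcal/mol higher than counted from the separated molecules. One caution: in a basis of this size each partner borrows the other's basis functions once the two are close, which lowers the complex and the transition state by a few kcal/mol against the separated molecules (basis-set superposition).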